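Question: follow this step from the reactant end of its path to the product end, and state where the transition state lies and in which order the bonds change.

Answer: at the reactant end stands the alkoxide on the left of `CC[C@@:5]([CH2:4]C)([O-:7])[C:8](c1ccncc1)=[O:1]>>CC[C:5](=[O:7])[C@:8](c1ccncc1)([CH2:4]C)[O-:1]`. C5 carries four groups: the oxygen O7 with the negative charge, an ethyl group bonded through its methylene carbon C4, a second ethyl group, and C8. C8 is a carbonyl carbon, double-bonded to O1 and bonded to a six-membered ring that holds one nitrogen atom. On the right of the arrow, C4 is bonded to C8, C5 is a carbonyl carbon with O7 as its oxygen, and the negative charge stands on O1.

The step drawn here, read from left to right, is an alpha-ketol rearrangement of an alkoxide, a carbon group passing from the carbinol carbon to the carbonyl carbon.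

Comparing the two sides gives the drawn changes. C5-C4 breaks and C4-C8 forms, and these two bonds carry the ethyl group that passes across. O7-C5 rises to a double bond, and C8-O1 drops to a single bond. C8 goes from three neighbours to four, and C5 goes from four neighbours to three. The ring and the second ethyl group look the same on both sides. The drawing leaves open how the energy runs along the way and how the two bonds share the shift, and for these the calculation is needed.

Unless something else is named, barriers are counted from the minimum at the reactant end of the path and given in electronic energy, in a conductor-like polarizable continuum model of water, at B3LYP-D3(BJ)/ma-def2-SVP (with p functions on hydrogen); the geometries were optimised in that medium too. The bond orders are of Wiberg's kind, in the IAO basis.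

Look at C4 and its two neighbours, C5 and C8: once 3% of the stretch of the path in which the bonds change lies behind, the electronic energy at B3LYP-D3(BJ)/ma-def2-SVP (with p functions on hydrogen) in a conductor-like polarizable continuum model of water has come to 5.4 kcal/mol above the minimum at the reactant end of the path; C4-C8 measures 2.33 Å (bond order 0.05), C5-C4 measures 1.66 Å (0.84).

Where does the transition state lie? The transition state is reached at 39% of the stretch of the path in which the bonds change.

How high does the path reach there? The calculation gives a 14.7 kcal/mol barrier above the minimum at the reactant end of the path, in electronic energy at B3LYP-D3(BJ)/ma-def2-SVP (with p functions on hydrogen) in a conductor-like polarizable continuum model of water. Beside it stands a 19.0 kcal/mol barrier above the minimum at the reactant end of the path, in electronic energy at ωB97M-V/def2-TZVP//B3LYP-D3(BJ)/ma-def2-SVP (with p functions on hydrogen) in a conductor-like polarizable continuum model of water.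

Do C5-C4 and C4-C8 change together, or one after the other? Along the path C5-C4 changes before C4-C8. Bond by bond, C5-C4 has made half of its change by 32% of the stretch of the path in which the bonds change, and C4-C8 has made half of its change by 57% of that stretch.

How far have the two bonds come at the transition state? Early or late is judged here by the bond orders: on average the two forming and breaking bonds have come 44% of their way at the transition state (early under 40%, late over 60%), which makes it central; the place on the way, in per cent of the stretch, is a second measure. The path has a single stage.

The bond to look at now is C4-C8, with C5-C4 beside it: once 75% of the stretch of the path in which the bonds change lies behind, the electronic energy at B3LYP-D3(BJ)/ma-def2-SVP (with p functions on hydrogen) in a conductor-like polarizable continuum model of water has come to 6.5 kcal/mol above the minimum at the reactant end of the path; C4-C8 measures 1.79 Å (bond order 0.72), C5-C4 measures 2.31 Å (0.09).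

The path goes on beyond the point at 75% of that stretch: the energy there is still 13.7 kcal/mol above the minimum at the product end of the path. The calculation finds a reaction energy that comes to -7.2 kcal/mol between the minima at the two ends of the path, in electronic energy at B3LYP-D3(BJ)/ma-def2-SVP (with p functions on hydrogen) in a conductor-like polarizable continuum model of water.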